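The forecaster thought first of the two ends of the dipole in `C=CC[N+:5](=[CH2:2])[O-:7].C[C:1](C1CC1)=[CH2:6]>>C=CC[N:5]1[CH2:2][C@:1](C)(C2CC2)[CH2:6][O:7]1`: a carbon and an oxygen that would add across one carbon-carbon double bond. The step drawn here, read from left to right, is a 1,3-dipolar cycloaddition of a nitrone to an alkene. Partner A is `C=CC[N+:5](=[CH2:2])[O-:7]`, which bears C2, N5 and O7, and partner B is `[CH2:6]=[C:1](C)C1CC1`, which bears C1 and C6.

The drawing settles what has to change. C2 forms a new bond to C1, and O7 forms a new bond to C6. C2-N5 drops to a single bond, and C1-C6 drops to a single bond. C1 carries a methyl group and a cyclopropyl group, while C6 is a bare methylene end. The product ring holds five atoms.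

The forecaster judged partner A a small dipole that would react readily. It reasoned that C2 would pay a cost in attacking the substituted C1. It thought that charge would build up on the wrong terminus of the alkene. It concluded that both effects would push the barrier up. The forecaster expected C2-C1 to stay long at the transition state. It expected the bond from O7 to the open methylene C6 to be further formed. The transition state should sit roughly midway along the path.

Three things must be known before any of this can be judged: how long the two new bonds are at the saddle point, where that point lies on the path, and how high it stands. A prior question comes up as well: how many stages separate the two sides? The path runs in one stage. The saddle point examined here is the exo one.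

Start with the new bond at the substituted carbon. The optimised structure has C2-C1 at 2.16 Å at the transition state, and the forecast of 2.33 Å for C2-C1 proved 0.17 Å too long. For the oxygen end, the same structure has O7-C6 at 2.09 Å. The forecast of 2.07 Å for O7-C6 proved 0.02 Å too short, which counts as a hit. What distances do these bonds reach in the end? The product end of the path has C2-C1 at 1.57 Å at the product end of the path and O7-C6 at 1.43 Å.

Distances say nothing directly about how much bonding exists, so a second measure is needed. Here bond orders are Wiberg bond orders in the IAO basis, at B3LYP-D3(BJ)/def2-SVP. The transition state carries a bond order of 0.40 for C2-C1 at the transition state and a bond order of 0.38 for O7-C6. What remains of the bonds inside the two partners? The calculation has a bond order of 1.35 for C2-N5, a bond order of 1.46 for C1-C6 and a bond order of 1.21 for N5-O7. How far have the two new bonds come? C2-C1 has covered 42% of the way to its product bond order, and O7-C6 has covered 39% of the way to its product bond order. The two forming bonds have made 41% of their change in bond order on average.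

Where does that leave the saddle point on the path? The blind forecast that the transition state would be central holds: the transition state is central. As for the two new bonds, at the transition state, C2-C1 and O7-C6 are about equally far along, with a synchronicity of 0.97 at the transition state.

That leaves the energy, and its terms must be fixed before any figure can mean anything: unless something else is named, barriers are counted from the separated molecules and given in electronic energy, in the gas phase, at ωB97M-V/def2-TZVP//B3LYP-D3(BJ)/def2-SVP. Which orbital pairing offers the narrower approach? In the calculation, the gap from the HOMO of partner A to the LUMO of partner B at B3LYP-D3(BJ)/def2-SVP, 6.6 eV, is larger than the gap from the HOMO of partner B to the LUMO of partner A at B3LYP-D3(BJ)/def2-SVP, 5.7 eV. What does reshaping the partners cost? Here the electronic distortion energy of partner B at B3LYP-D3(BJ)/def2-SVP in the gas phase, 11.6 kcal/mol, is smaller than that of partner A, 16.4 kcal/mol. Against that cost stands an electronic interaction energy of -17.0 kcal/mol between the two distorted partners at the transition state at B3LYP-D3(BJ)/def2-SVP in the gas phase. The 16.4 kcal/mol of electronic energy to distort partner A, the 11.6 kcal/mol of electronic energy to distort partner B and the electronic interaction energy of -17.0 kcal/mol between them add up to the barrier of 11.0 kcal/mol in electronic energy above the separated molecules at B3LYP-D3(BJ)/def2-SVP in the gas phase.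

What does the whole step release? The two sides differ by a -31.4 kcal/mol reaction energy in electronic energy between the separate, relaxed molecules of the two sides at ωB97M-V/def2-TZVP//B3LYP-D3(BJ)/def2-SVP in the gas phase.

Last comes the height of the climb, where the calculation arrives at a barrier that comes to 16.2 kcal/mol in electronic energy above the separated molecules at ωB97M-V/def2-TZVP//B3LYP-D3(BJ)/def2-SVP in the gas phase. The blind forecast of 17.5 kcal/mol for the barrier in electronic energy above the separated molecules at ωB97M-V/def2-TZVP//B3LYP-D3(BJ)/def2-SVP in the gas phase proved 1.3 kcal/mol too high, which counts as a hit.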